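The bonds to be made and broken carry atom labels in the reaction as drawn: `O=C[C@@H:7]1[CH:1]=[CH:4][O:5]1>>O=C/[CH:7]=[CH:1]/[CH:4]=[O:5]`. The step drawn here, read from left to right, is a four-electron ring opening of a 2H-oxete. The reactant `O=C[C@@H:7]1[CH:1]=[CH:4][O:5]1` is a four-membered ring of one oxygen and three carbons, with a formyl group on its saturated carbon. Within this ring, O5 is bonded to C4 and to C7, while C1 and C4 share a double bond. C7 is a stereocentre and carries one hydrogen and the formyl group; C1 and C4 carry one hydrogen each. The product `O=C/[CH:7]=[CH:1]/[CH:4]=[O:5]` is an open chain of four carbons with an aldehyde group at each end and a trans double bond between the two inner carbons. O5-C7 breaks, which opens the ring. No bond forms between atoms that were unbonded in the reactant. C1-C7 rises to a double bond, O5-C4 rises to a double bond, and C4-C1 drops to a single bond. Reaction energies are differences between the reactant and the product, each at its lowest located minimum; one set of geometries, optimised at B3LYP-D3(BJ)/def2-SVP, serves both levels; the comparison is of electronic energies in the gas phase. From B3LYP-D3(BJ)/def2-SVP to ωB97M-V/def2-TZVP this step's reaction energy goes from -31.4 kcal/mol to -26.7 kcal/mol: the reaction energy shifts by +4.7 kcal/mol. Within the class, over 319 counted steps, shifts run from +2.6 kcal/mol to +5.8 kcal/mol in eight cases of ten, with a median of +4.3 kcal/mol; this step, one of those counted, lies inside that span. For a further step in this class, its reaction energy at B3LYP-D3(BJ)/def2-SVP plus 4.3 kcal/mol stands for the one at ωB97M-V/def2-TZVP, give or take 1.7 kcal/mol (how far that span reaches from its median); the margin is on the shift between the two levels alone, not on how accurate either level is. Worked on this step, -31.4 kcal/mol plus 4.3 kcal/mol makes -27.1 kcal/mol; the calculation at ωB97M-V/def2-TZVP has -26.7 kcal/mol, a gap of 0.4 kcal/mol, inside the margin.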